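Every bond stays in place across this step, and the start and the end carry the same drawing: `CC(N1C(=O)c2ccc(-c3[c:3]([CH3:8])[c:5]([n:6]o3)-[c:4]3[cH:7]cc(c[c:2]3[F:1])F)cc2C1)C`. The question asks how this molecule moves and what the motion costs, and the answer begins by reading the moving part, C5-C4, which joins the five-membered isoxazole ring to the six-membered difluorophenyl ring. A fused lactam bearing an isopropyl group hangs on the ring carbon beside C3. The motion is the passage of two linked aromatic rings through one plane. Next to the axis, N6 is bare, C3 bears a methyl group, C7 bears a hydrogen and C2 bears a fluorine. Going through the plane brings C3 past C7 and N6 past C2. Behind both geometries and energies stands OrbMol v2 (a neural network potential).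

The forecaster, given only the drawing and the motion, took the methyl on C3 pressing against H7 on C7 as the main cost of the flat form being crossed, though it judged that the wide exterior angles of a five-membered ring splayed these groups apart and softened the contact. It pictured the methyl tilting away and turning to present its hydrogens, such as H8, in a staggered way, while C5-C4 bent a little in plane. On the other side it saw no physical collision, only electrostatic repulsion between the electron-rich N6 and F1, with the lone pair of N6 facing the fluorine. It reckoned that regained conjugation between the rings at planarity paid back part of this penalty. For the start it weighed conjugation against the methyl contact and concluded that the rings sat clearly twisted, with the fluorine pushing them a little beyond a plain phenyl analogue. It then added the methyl contact to the cost at N6 and F1, took off some relief from relaxation, and committed to its barrier.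

The energies come first in the answer. Energies are gas-phase electronic energy, counted from the first minimum. The calculation gives a 5.4 kcal/mol barrier. The barrier is that of a single starting conformer. On the barrier the forecaster said 3.5 kcal/mol, which is 1.9 kcal/mol too low. The end lies 1.8 kcal/mol above the start, and the profile also holds a barrier of 3.6 kcal/mol for the way back. A second flat form, C3 beside C2, was left out.

The geometry of the crossing comes next. At the transition state the angle between the two ring planes comes to 5°; it is about 45° in the form it leaves and about 55° in the form it reaches. On the twist at the start the forecaster said 50°, which is about 5° too wide. The dihedral angle C3-C5-C4-C2 is -175° in the transition state. The contacts named in the forecast follow. Where C3 passes C7, the nearest approach is H8···H7 at 2.07 Å. Where N6 passes C2, N6···F1 closes to 2.61 Å at the saddle. The potential aims to copy ωB97M-V with def2-TZVPD. At the transition state C5-C4 stands at 1.48 Å; it is 1.47 Å in the form it leaves and 1.47 Å in the form it reaches, and the angle C5-C4-C7 keeps the value 121° from start to end.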